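`NC(=O)[CH2:9]/[CH:6]=[CH:5]\[CH:4]=[CH:1]/[CH:3]=[CH2:10]>>NC(=O)/[CH:9]=[CH:6]/[CH:5]=[CH:4]\[CH:1]=[CH:3]/[CH3:10]`

`Fc1ccc([CH2:9]/[CH:6]=[CH:5]\[CH:4]=[CH:1]/[CH:3]=[CH2:10])cc1>>Fc1ccc(/[CH:9]=[CH:6]/[CH:5]=[CH:4]\[CH:1]=[CH:3]/[CH3:10])cc1`

Taken from left to right as drawn, the one reaction is a [1,7]-sigmatropic hydrogen shift and so is the other.

The single change between the two reactions is the group on C9: the carbamoyl member carries a carbamoyl group there, and the 4-fluorophenyl member carries a 4-fluorophenyl group. On the left-hand side of each reaction stands an open chain of seven carbon atoms, linked in the sequence C9, C6, C5, C4, C1, C3, C10. C9 is a saturated chain end that bears H9, and C10 is a methylene end. On the right-hand side stands the isomeric open chain, in which C10 is a methyl end carrying the former H9 and C9 is a doubly bonded chain end. The bond changes are common to both members. H9-C10 forms and H9-C9 breaks. C9-C6, C5-C4 and C1-C3 each rise to a double bond, and C6-C5, C4-C1 and C3-C10 each drop to a single bond. On both sides of each reaction the changed group is bonded directly to C9, an atom whose bonds change: it stands on the carbon atom that gives up H9, at the end of the chain opposite C10.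

Two reaction energies within 1.0 kcal/mol of each other are too close to call; otherwise the more negative one is named as the lower; for both members the reaction energy is taken between the reactant and the product, each at its lowest located minimum, right-hand side less left-hand side; the structures of reactants and products were optimised once, at B3LYP-D3(BJ)/def2-SVP, and both levels use them; only the level changes; the reaction energies stay electronic and in the gas phase.

At B3LYP/def2-SVP the reaction energy of the carbamoyl member is -6.4 kcal/mol and that of the 4-fluorophenyl member -8.7 kcal/mol; the 4-fluorophenyl member's reaction energy is the lower of the two, by 2.3 kcal/mol.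

For the reaction energy at B3LYP-D3(BJ)/def2-SVP the calculation returns -5.1 kcal/mol for the carbamoyl member and -7.8 kcal/mol for the 4-fluorophenyl member: the 4-fluorophenyl member is lower in reaction energy by 2.7 kcal/mol.

Subtracting the carbamoyl member's reaction energy from the 4-fluorophenyl member's gives the energy of a formal exchange: the 4-fluorophenyl member's reaction forwards, the carbamoyl member's backwards.

Putting B3LYP-D3(BJ)/def2-SVP in place of B3LYP/def2-SVP shifts the carbamoyl member's reaction energy by +1.3 kcal/mol and the 4-fluorophenyl member's by +0.9 kcal/mol; the difference reads -2.3 kcal/mol at B3LYP/def2-SVP and -2.7 kcal/mol at B3LYP-D3(BJ)/def2-SVP and so changes by 0.4 kcal/mol.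

For 164 pairs from 66 reactions of the class, 0.3 kcal/mol is the median size of a difference's change, 1.1 kcal/mol that of a reaction energy's shift; in eight pairs out of ten the change is 0.7 kcal/mol or less; 92 pairs can be ranked at B3LYP/def2-SVP, and at B3LYP-D3(BJ)/def2-SVP the ranking is unchanged in 82, reversed in none and lost, as too close, in 10; this pair is part of that count.

For one more pair from the class, carry the difference at B3LYP/def2-SVP over unchanged; eight times out of ten the difference at B3LYP-D3(BJ)/def2-SVP lies within 0.7 kcal/mol of that; the ranking is kept in 82 of 92 ranked pairs; single reaction energies are shifted at least twice as much, 1.1 kcal/mol against 0.3 kcal/mol in the median; agreement between the two settings is counted; the accuracy of either level is a separate matter.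

This pair's own difference changes by 0.4 kcal/mol between the two settings, within the rule's 0.7 kcal/mol; the 4-fluorophenyl member stays the lower member, at B3LYP/def2-SVP and at B3LYP-D3(BJ)/def2-SVP.

How often such an estimate holds was counted on some computed cases of the class; for further cases it may hold less often.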